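Here is the reaction, and what you want from it are the bonds to be made and broken between its labelled atoms: `O=[C:3]1[CH:7]=[C:8](Cl)[C@H:2]1C(F)F>>O=[C:3]=[CH:7]/[C:8](Cl)=[CH:2]/C(F)F`. The step drawn here, read from left to right, is an electrocyclic ring opening of a cyclobutenone to a vinylketene. Which bond has to go? C3-C2 breaks, and it is the one bond that breaks. Which bond has to be made? No bond forms between two atoms that were apart in the reactant. What has to happen to the bonds that remain? C3-C7 rises to a double bond, C8-C2 rises to a double bond, and C7-C8 drops to a single bond.

Now look at what these atoms carry in the reactant. The ring as drawn has four carbons: C3, C7, C8 and C2. C3 is the carbonyl carbon, with its oxygen held by a double bond outside the ring. C7 bears one hydrogen and shares the ring double bond with C8. C8 bears the chlorine. C2 bears one hydrogen and the difluoromethyl group, and it is the one stereocentre drawn. The two ends of the bond that breaks are therefore the carbonyl carbon C3 and the stereocentre C2. Which groups stay where they are? The oxygen stays on C3, the chlorine on C8 and the difluoromethyl group on C2, all three attached as drawn.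

What is new in the product? The ring has opened into a chain, C3 bears double bonds to its oxygen and to C7 as a ketene unit, and C2, with its hydrogen and its difluoromethyl group, is now an alkene carbon and a stereocentre no longer.

B3LYP-D3(BJ)/def2-SVP, gas phase, for energies, geometries and harmonic frequencies alike; in this class one molecule passes through the saddle point, and both barriers count from the reactant at its lowest located minimum. Zero-point energy is what a molecule's vibrations keep at absolute zero; a barrier takes in its change from starting point to saddle point. In electronic energy 23.7 kcal/mol, with zero-point energy 21.9 kcal/mol: this reaction's correction comes to -1.8 kcal/mol. 606 reactions of the class are counted: their median correction is -1.7 kcal/mol, and four of five run from -1.9 kcal/mol to -1.5 kcal/mol. Among these reactions a correction of -1.7 kcal/mol brought the electronic barrier to the one with zero-point energy, within a margin of 0.2 kcal/mol, in at least four cases in five. Here: 23.7 kcal/mol less 1.7 kcal/mol leaves 22.0 kcal/mol, against 21.9 kcal/mol computed: 0.1 kcal/mol apart, inside the margin.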